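What can be read off the drawings before any energy is asked for? In `[CH2:2]=[C:6]([CH:1]=[O:8])CC` the carbon C6 carries an ethyl group, a terminal methylene C2 and the aldehyde carbon C1, which is double-bonded to O8. In `[CH:7]1=[CH:9]OCC1` the ring oxygen sits directly on C9, and C7 is its partner in the double bond of a five-membered ring. On the way to `CC[C:6]1=[CH:1][O:8][C@H:9]2OCC[C@H:7]2[CH2:2]1` C2-C7 forms and O8-C9 forms. The reacting atoms make a ring of six atoms at the endo transition state.

How high would one put the climb from the drawings alone? The forecaster reasoned that the carbonyl oxygen leaves the four-atom partner poor in electrons. It thought that the ring oxygen pushes density onto C7, and it judged that this pairing should help. The ethyl group was expected to add some density to the aldehyde partner, which should count against the reaction. With no catalyst at hand, the forecaster expected a barrier typical of an unassisted addition of this type. For the energy of reaction, the forecaster argued that two pi bonds are traded for two sigma bonds, and it expected a release below that of an all-carbon case.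

Before any number, the convention must be known: energies are given in electronic energy at ωB97M-V/def2-TZVP//B3LYP-D3(BJ)/def2-SVP in the gas phase, unless something else is named, and a barrier is counted from the separated molecules. With that fixed, the saddle point stands as a 21.2 kcal/mol barrier in electronic energy above the separated molecules at ωB97M-V/def2-TZVP//B3LYP-D3(BJ)/def2-SVP in the gas phase. On the height of the climb, the blind forecast of 23.0 kcal/mol for the barrier in electronic energy above the separated molecules at ωB97M-V/def2-TZVP//B3LYP-D3(BJ)/def2-SVP in the gas phase came out 1.8 kcal/mol too high, which counts as a hit. The product side comes out as a -32.8 kcal/mol reaction energy in electronic energy between the separate, relaxed molecules of the two sides at ωB97M-V/def2-TZVP//B3LYP-D3(BJ)/def2-SVP in the gas phase. The blind forecast of -27.0 kcal/mol for the reaction energy in electronic energy between the separate, relaxed molecules of the two sides at ωB97M-V/def2-TZVP//B3LYP-D3(BJ)/def2-SVP in the gas phase came out 5.8 kcal/mol too high.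

From where else can the same saddle point be counted? The two partners form a complex, and from there the calculation finds a 23.1 kcal/mol barrier in electronic energy above the complex of the two partners at ωB97M-V/def2-TZVP//B3LYP-D3(BJ)/def2-SVP in the gas phase. What is the distance between the two zeros at the geometry's own level? There, counted from the complex of the two partners the barrier in electronic energy at B3LYP-D3(BJ)/def2-SVP in the gas phase is 3.9 kcal/mol higher than counted from the separated molecules. One caution: in a basis of this size each partner borrows the other's basis functions once the two are close, which lowers the complex and the transition state by a few kcal/mol against the separated molecules (basis-set superposition).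

What do other levels make of the same geometries? Side by side, the barrier in electronic energy above the separated molecules in the gas phase, always with the saddle point and the minima on both sides as optimised at B3LYP-D3(BJ)/def2-SVP, comes to 13.8 kcal/mol at B3LYP-D3(BJ)/def2-SVP, 13.4 kcal/mol at B3LYP-D3(BJ)/6-31G(d), 17.3 kcal/mol at M06-2X/6-31G(d), 21.2 kcal/mol at M06-2X/def2-TZVP and 21.2 kcal/mol at ωB97M-V/def2-TZVP. As a shift, set against B3LYP-D3(BJ)/def2-SVP, B3LYP-D3(BJ)/6-31G(d)//B3LYP-D3(BJ)/def2-SVP moves the barrier, counted from the separated molecules, by 0.4 kcal/mol, which counts as about the same, both in electronic energy in the gas phase. With another functional, set against B3LYP-D3(BJ)/def2-SVP, M06-2X/6-31G(d)//B3LYP-D3(BJ)/def2-SVP raises the barrier, counted from the separated molecules, by 3.4 kcal/mol, both in electronic energy in the gas phase. In the triple-zeta basis, set against B3LYP-D3(BJ)/def2-SVP, M06-2X/def2-TZVP//B3LYP-D3(BJ)/def2-SVP raises the barrier, counted from the separated molecules, by 7.4 kcal/mol, both in electronic energy in the gas phase.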